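A: Start with the drawing: `O=[C:3]1[C@@H:11]2[C:9](C(F)(F)F)=[CH:5][C@H:1]([O:6]1)[CH:4]=[C:2]2C(F)(F)F>>O=[C:3]=[O:6].FC(F)(F)[c:9]1[cH:11][c:2](C(F)(F)F)[cH:4][cH:1][cH:5]1`. C11 carries the carbonyl carbon C3 and stands between C9 and C2, and each of those two bears a trifluoromethyl group. C1 carries the ring oxygen O6 and stands between C5 and C4.

B: So what has to go?

A: C11-C3 breaks and C1-O6 breaks. C3 leaves with O6 and its carbonyl oxygen as carbon dioxide, and the remaining carbons form a benzene ring carrying the two trifluoromethyl groups. The step drawn here, read from left to right, is a retro-Diels-Alder loss of carbon dioxide from the bicyclic adduct of a 2-pyrone and an alkyne.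

B: What would one expect for the barrier from the structures alone?

A: The forecaster reasoned that losses of carbon dioxide from such bicyclic adducts should need moderately elevated temperatures. The forecaster thought the trifluoromethyl groups should raise the barrier slightly.

B: And for the energy of the whole step?

A: The forecaster pictured a bicyclic frame with two isolated alkenes giving way to an aromatic ring and a very stable linear molecule. It reasoned that the new pi bonds should outweigh the two broken sigma bonds.

B: Then the calculation. What is the convention?

A: One statement covers it: energies are given in electronic energy at ωB97M-V/def2-TZVP//B3LYP-D3(BJ)/def2-SVP in the gas phase, unless something else is named, and a barrier is counted from the reactant at its lowest located minimum.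

B: How high is the saddle point?

A: The calculation finds a barrier of 21.6 kcal/mol in electronic energy above the reactant at its lowest located minimum at ωB97M-V/def2-TZVP//B3LYP-D3(BJ)/def2-SVP in the gas phase. The blind forecast of 28.0 kcal/mol for the barrier in electronic energy above the reactant at its lowest located minimum at ωB97M-V/def2-TZVP//B3LYP-D3(BJ)/def2-SVP in the gas phase came out 6.4 kcal/mol too high.

B: That is one number for one saddle point. Which others belong to it?

A: Go kind by kind. The zero-point correction brings a barrier of 19.7 kcal/mol in electronic energy with zero-point energy above the reactant at its lowest located minimum at ωB97M-V/def2-TZVP//B3LYP-D3(BJ)/def2-SVP in the gas phase. The next kind of energy offers a barrier of 19.9 kcal/mol in enthalpy above the reactant at its lowest located minimum at ωB97M-V/def2-TZVP//B3LYP-D3(BJ)/def2-SVP in the gas phase.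

B: And the free energy?

A: The free energy of activation is the difference in free energy between the saddle point and the reactant. Here we reach a barrier of 19.5 kcal/mol in free energy (harmonic, 1 atm) above the reactant at its lowest located minimum at ωB97M-V/def2-TZVP//B3LYP-D3(BJ)/def2-SVP in the gas phase.

B: The low modes and the standard state?

A: For the low modes there is a barrier of 19.5 kcal/mol in free energy (low modes after Grimme, 1 atm) above the reactant at its lowest located minimum at ωB97M-V/def2-TZVP//B3LYP-D3(BJ)/def2-SVP in the gas phase. The standard state brings a barrier of 19.5 kcal/mol in free energy (harmonic, 1 M) above the reactant at its lowest located minimum at ωB97M-V/def2-TZVP//B3LYP-D3(BJ)/def2-SVP in the gas phase. With both changes there is a barrier of 19.5 kcal/mol in free energy (low modes after Grimme, 1 M) above the reactant at its lowest located minimum at ωB97M-V/def2-TZVP//B3LYP-D3(BJ)/def2-SVP in the gas phase.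

B: Now keep the geometries and change the method.

A: With the saddle point and the minima on both sides kept as optimised at B3LYP-D3(BJ)/def2-SVP, the barrier in electronic energy above the reactant at its lowest located minimum in the gas phase comes to 16.2 kcal/mol at B3LYP-D3(BJ)/def2-SVP, 21.8 kcal/mol at M06-2X/def2-TZVP, 20.0 kcal/mol at PBE0-D3(BJ)/def2-SVP, 20.4 kcal/mol at ωB97X-D/6-311+G(d,p) and 21.6 kcal/mol at ωB97M-V/def2-TZVP.

B: Counted from the geometry's own level?

A: Take them in turn. First, in electronic energy in the gas phase, the change from B3LYP-D3(BJ)/def2-SVP to M06-2X/def2-TZVP//B3LYP-D3(BJ)/def2-SVP raises the barrier, counted from the reactant at its lowest located minimum, by 5.6 kcal/mol. Next, in electronic energy in the gas phase, the change from B3LYP-D3(BJ)/def2-SVP to PBE0-D3(BJ)/def2-SVP//B3LYP-D3(BJ)/def2-SVP raises the barrier, counted from the reactant at its lowest located minimum, by 3.8 kcal/mol. Finally, in electronic energy in the gas phase, the change from B3LYP-D3(BJ)/def2-SVP to ωB97X-D/6-311+G(d,p)//B3LYP-D3(BJ)/def2-SVP raises the barrier, counted from the reactant at its lowest located minimum, by 4.2 kcal/mol.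

B: Where does the step lead?

A: The path ends with a reaction energy of -48.8 kcal/mol in electronic energy between the minima at the two ends of the path at ωB97M-V/def2-TZVP//B3LYP-D3(BJ)/def2-SVP in the gas phase. The geometry's method gives a reaction energy of -54.1 kcal/mol in electronic energy between the minima at the two ends of the path at B3LYP-D3(BJ)/def2-SVP in the gas phase. The step also has a reaction energy of -45.5 kcal/mol in electronic energy between the separate, relaxed molecules of the two sides at ωB97M-V/def2-TZVP//B3LYP-D3(BJ)/def2-SVP in the gas phase. The blind forecast of -55.0 kcal/mol for the reaction energy in electronic energy between the separate, relaxed molecules of the two sides at ωB97M-V/def2-TZVP//B3LYP-D3(BJ)/def2-SVP in the gas phase came out 9.5 kcal/mol too low.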